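Which bonds have to be made and broken in `CC(=O)N(C)[C:6]1=[CH:7][C@@H:1](C)[S:2](=O)(=O)[CH2:5]1>>CC(=O)N(C)[C:6](/[CH:7]=[CH:1]\C)=[CH2:5].O=[S:2]=O`, and what is each molecule on the two sides?

The step drawn here, read from left to right, is a cheletropic loss of sulfur dioxide from a 3-sulfolene to a diene.

C1-S2 and C5-S2 break. C1-C7 rises to a double bond, C6-C5 rises to a double bond, and C7-C6 drops to a single bond. The reactant is a five-membered cyclic sulfone. Its ring runs from S2 through C1, C7, C6 and C5 back to S2, and its double bond is C7-C6. S2 carries two oxygens. C1 is a stereocentre bearing a methyl group and one hydrogen, C7 bears one hydrogen, and C5 is a methylene group. C6 bears the nitrogen of an acetamide group, and that nitrogen also carries a methyl group. The product side holds two separate molecules. One is the open-chain diene, its four-carbon chain running C5, C6, C7, C1, with C5 as a methylene end. The stereocentre at C1 is gone, and the double bond C1-C7 is drawn cis, with C6 and the methyl group of C1 on the same side. The other molecule is sulfur dioxide, S2 with its two oxygens, bonded to no carbon.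

By reaction energy is meant the difference between the separate, relaxed molecules of the two sides; the energies are electronic, in the gas phase; both levels are run on one set of geometries, from B3LYP-D3(BJ)/def2-SVP.

From M06-2X/def2-TZVP to ωB97M-V/def2-TZVP this step's reaction energy goes from 19.6 kcal/mol to 20.0 kcal/mol; the shift is +0.4 kcal/mol.

In this class, with 493 steps counted, the shift has its median at +0.8 kcal/mol; +0.4 kcal/mol to +1.5 kcal/mol holds eight of ten; this step, one of those counted, lies at the lower end of that span.

With a further step of this class in hand, add 0.8 kcal/mol to the value at M06-2X/def2-TZVP, and the result estimates that step's reaction energy at ωB97M-V/def2-TZVP, give or take 0.7 kcal/mol, as far as that span reaches from the median; such a margin covers the move from one level to the other and says nothing of the error left at the second.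

On this step: 19.6 kcal/mol plus 0.8 kcal/mol gives 20.4 kcal/mol; the value computed at ωB97M-V/def2-TZVP is 20.0 kcal/mol, a gap of 0.4 kcal/mol, inside the margin.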